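On seeing the structures, the forecaster thought of two three-membered rings that should want to open. The reactant `CC1(C)[C:6](=O)[CH:4]1[CH:8]1C=[C:7]1C` holds a ring with a carbonyl group, of which C4 and C6 are members, and a second small ring with one double bond, of which C8 and C7 are members. C4 and C8 are bonded to each other and join the two rings. In the product `CC1(C)[C:6](=O)[C:7](C)=C[CH:8]=[CH:4]1` there is one six-membered ring: C4-C6 breaks, C8-C7 breaks, and C6-C7 forms. The four reacting atoms make a ring of four at the saddle point.

The forecaster reasoned that the carbonyl oxygen could take up electron density as C4-C6 lengthens. It reasoned that the carbon with the two methyl groups would support the positive character developing beside it. The forecaster therefore expected C4-C6 to be strongly stretched at the transition state. For C8-C7 the forecaster argued that cleavage would be helped mainly by the neighbouring double bond passing electrons toward C8, and it expected only a small stretch there. The forecaster also reasoned that trading two small rings for a conjugated dienone should release much energy. The transition state should then look like the reactant, and the barrier was expected to be low.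

Now the saddle point of the calculation. Its geometry has C6-C7 at 2.25 Å and C4-C6 at 1.59 Å and C8-C7 at 1.88 Å at the transition state. Of the two breaking bonds, C4-C6 at the transition state, 1.59 Å, is shorter than C8-C7, 1.88 Å. For the electronic side of the same picture, bond orders are Wiberg bond orders in the IAO basis and charges are IAO charges, at B3LYP-D3(BJ)/def2-SVP on the data set's geometries. The two breaking bonds appear with a C4-C6 bond order of 0.74 at the transition state and a C8-C7 bond order of 0.50. The forming bond appears with a C6-C7 bond order of 0.27, and the link between the two rings shows a C4-C8 bond order of 1.10. On the share of its change that each bond has made: C6-C7 has made 26% of its change in bond order, C4-C6 has made 23% of its change in bond order, and C8-C7 has made 47% of its change in bond order. Over all three, on average the three forming and breaking bonds stand at 32% of their change in bond order. The calculation also gives a synchronicity of 0.76 at the transition state. The carbonyl carbon carries a charge of 0.36 e on C6 at the transition state, and its ring neighbour carries a charge of -0.23 e on C4.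

The energies need a convention: barriers are counted from the reactant as the data set optimised it on its own; unless something else is named they are given in electronic energy, in the gas phase, at B3LYP-D3/TZVP. The saddle point and the energies, at B3LYP-D3/TZVP, come from the RGD1 data set, which assigned the saddle point to this reaction with a trained classifier and reports no path followed from it at a DFT level; ours, on the data set's geometries, are the bond orders and charges, at B3LYP-D3(BJ)/def2-SVP. For the forward step the calculation gives a barrier of 40.1 kcal/mol in electronic energy at B3LYP-D3/TZVP in the gas phase (above the reactant as the data set optimised it on its own). Between the two sides it gives a reaction energy of -82.0 kcal/mol in electronic energy at B3LYP-D3/TZVP in the gas phase (between the molecules of the two sides, each as the data set optimised it on its own). For the way back it gives a 122.1 kcal/mol reverse barrier in electronic energy at B3LYP-D3/TZVP in the gas phase (above the product as the data set optimised it on its own).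

The verdicts come item by item. On the bond in the ring with the carbonyl group: the blind forecast of 2.05 Å for C4-C6 at the transition state came out 0.46 Å too long. On the bond in the other small ring: the forecast of 1.75 Å for C8-C7 came out 0.13 Å too short, which counts as a hit. On the look of the saddle point: the blind forecast that the transition state would be early holds: this is an early transition state. On the height of the barrier: the blind forecast of 18.0 kcal/mol for the barrier in electronic energy at B3LYP-D3/TZVP in the gas phase (above the reactant as the data set optimised it on its own) came out 22.1 kcal/mol too low.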